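What could the forecaster see? It could see the structures, the bonds that change and the question put to it. It saw no number of the calculation.

The step as drawn is `c1c(-c2cn[c:6](c(C#N)c2)[O-:7])ccc(-c2ccccc2)c1.C(=C)[CH2:1][Br:5]>>c1(-c2ccc(cc2)-c2cc([c:6](nc2)[O:7][CH2:1]C=C)C#N)ccccc1.[Br-:5]`. On the left stand the substrate, an anion with its formal charge on O7, and the allyl bromide. C6 carries O7 and is bonded to the ring nitrogen and to the ring carbon that bears the cyano group. Between the two sides O7-C1 forms and C1-Br5 breaks.

The change drawn is a substitution of halide by an aryloxide.

How high should the barrier be? The forecaster reasoned that the charge on O7 was spread into the ring nitrogen and the cyano group. It expected an anion much less eager to donate than one with its charge held on oxygen. The forecaster thought that the two partners would be fairly well bound to each other, which should raise the barrier. It argued that overlap of the allyl pi system with the bonds at C1 should help the transition state. Bromide should be a good leaving group, and C1 should be open to attack. The forecaster concluded that the barrier should come out noticeably higher than for localised alkoxides.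

How long should the two changing bonds be at the transition state? The forecaster reasoned that a strong carbon-oxygen bond would replace a weaker carbon-bromine bond. It expected a moderately exothermic step and a roughly balanced transition state. That picture should give a stretched C1-Br5 and an O7-C1 well above its final length.

The neural network potential OrbMol v2 yielded the energies and structures. The zero is the complex of the two partners, with gas-phase free energy (298 K and 1 atm, low modes after Grimme), save where noted.

What, then, is the height of the climb? The calculation yields a barrier of 16.1 kcal/mol; the blind guess of 15.0 kcal/mol for the barrier was 1.1 kcal/mol too low. One initial conformer stands behind the barrier.

How much bonding do the changing bonds carry at the saddle point? Wiberg bond orders and charges come from GFN2-xTB. The saddle point has O7-C1 with a bond order of 0.30 at the saddle point, C1-Br5 with a bond order of 0.45 and C6-O7 with a bond order of 1.43.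

What of the lengths? Bromine comes up for the opening comparison, with C1-Br5 measuring 1.98 Å at the start of the path. The optimised saddle point has C1-Br5 measuring 2.52 Å in the transition structure; the guess of 2.38 Å for C1-Br5 proved 0.14 Å too short.

That leaves the bond from O7. The product side has O7-C1 measuring 1.45 Å at the path's end. O7-C1 measuring 2.02 Å in the transition structure completes the picture of the saddle point. The guess of 2.03 Å for O7-C1 came out 0.01 Å too long. The potential approximates ωB97M-V with def2-TZVPD.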